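Bonds to track in `C[C:8]1(C)[CH2:3][N:7](C(F)F)[C:2]1=O>>C[C:8](C)=[CH2:3].O=[C:2]=[N:7]C(F)F`: C8-C2 breaks, C3-N7 breaks. C8-C3 rises to a double bond, and N7-C2 rises to a double bond. The reactant `C[C:8]1(C)[CH2:3][N:7](C(F)F)[C:2]1=O` is a four-membered ring. Reading round it: C2 holds the carbonyl oxygen, C8 holds two methyl groups, C3 is the methylene, and N7 holds the difluoromethyl group. Pulled apart, that ring leaves `C=C(C)C` and `O=C=NC(F)F`.

As drawn, from left to right, this step is a [2+2] cycloreversion of a beta-lactam to an alkene and an isocyanate.

Two things stay open for me. How high is the saddle point between these two ends? And when I write down "the barrier", which number do I mean, given that one saddle point can be quoted in several ways?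

Convention for these notes: here the level is ωB97M-V/def2-TZVP//B3LYP-D3(BJ)/def2-SVP in the gas phase, energies are told in electronic energy and a barrier is measured from the reactant at its lowest located minimum, save where something else is named. The saddle point comes with a barrier of 57.6 kcal/mol at ωB97M-V/def2-TZVP//B3LYP-D3(BJ)/def2-SVP in the gas phase, in electronic energy, above the reactant at its lowest located minimum.

Now I walk through the kinds of energy, one at a time. The first stop is a barrier of 54.6 kcal/mol at ωB97M-V/def2-TZVP//B3LYP-D3(BJ)/def2-SVP in the gas phase, in electronic energy with zero-point energy, above the reactant at its lowest located minimum. The second stop is a barrier of 54.9 kcal/mol at ωB97M-V/def2-TZVP//B3LYP-D3(BJ)/def2-SVP in the gas phase, in enthalpy, above the reactant at its lowest located minimum. Then comes a barrier of 53.8 kcal/mol at ωB97M-V/def2-TZVP//B3LYP-D3(BJ)/def2-SVP in the gas phase, in free energy (harmonic, 1 atm), above the reactant at its lowest located minimum. Changing the treatment of the low modes gives a barrier of 54.2 kcal/mol at ωB97M-V/def2-TZVP//B3LYP-D3(BJ)/def2-SVP in the gas phase, in free energy (low modes after Grimme, 1 atm), above the reactant at its lowest located minimum.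

Note to self: the standard state of a free energy is the fixed reference concentration or pressure at which every species is counted. Moving to the other standard state, the harmonic treatment shows a barrier of 53.8 kcal/mol at ωB97M-V/def2-TZVP//B3LYP-D3(BJ)/def2-SVP in the gas phase, in free energy (harmonic, 1 M), above the reactant at its lowest located minimum. The Grimme treatment of the low modes shows a barrier of 54.2 kcal/mol at ωB97M-V/def2-TZVP//B3LYP-D3(BJ)/def2-SVP in the gas phase, in free energy (low modes after Grimme, 1 M), above the reactant at its lowest located minimum.

Next I keep the structures and change the method. Level after level on the same structures (the saddle point and the minima on both sides, from B3LYP-D3(BJ)/def2-SVP), the barrier in electronic energy above the reactant at its lowest located minimum in the gas phase reads 55.7 kcal/mol at B3LYP-D3(BJ)/def2-SVP, 57.5 kcal/mol at M06-2X/6-311+G(d,p), 57.0 kcal/mol at PBE0-D3(BJ)/def2-TZVP, 59.3 kcal/mol at ωB97X-D/def2-TZVP and 57.6 kcal/mol at ωB97M-V/def2-TZVP. Set against the level that made the geometries, each shift gets its own line. First, with B3LYP-D3(BJ)/def2-SVP as the reference, M06-2X/6-311+G(d,p)//B3LYP-D3(BJ)/def2-SVP gives a barrier, counted from the reactant at its lowest located minimum, that is 1.8 kcal/mol higher, in electronic energy in the gas phase. Next, with B3LYP-D3(BJ)/def2-SVP as the reference, PBE0-D3(BJ)/def2-TZVP//B3LYP-D3(BJ)/def2-SVP gives a barrier, counted from the reactant at its lowest located minimum, that is 1.3 kcal/mol higher, in electronic energy in the gas phase. Then, with B3LYP-D3(BJ)/def2-SVP as the reference, ωB97X-D/def2-TZVP//B3LYP-D3(BJ)/def2-SVP gives a barrier, counted from the reactant at its lowest located minimum, that is 3.6 kcal/mol higher, in electronic energy in the gas phase.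

Where does the step lead? The step has a reaction energy of 15.2 kcal/mol at ωB97M-V/def2-TZVP//B3LYP-D3(BJ)/def2-SVP in the gas phase, in electronic energy, between the minima at the two ends of the path. The calculation also has a reaction energy of 12.9 kcal/mol at B3LYP-D3(BJ)/def2-SVP in the gas phase, in electronic energy, between the minima at the two ends of the path.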